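What could the forecaster see, and what not? It had the two drawn structures. These were the reactant `C[O:7][N:3](C)[CH:2](O)[OH:8]` and the product `C[O:7][C@H:2](O)[N:3](C)[OH:8]`. It also had the list of bonds that change, and the level and medium. It had no number of the calculation.

What do the structures themselves say? In the reactant N3 carries a methyl group and the methoxy oxygen O7. C2, bonded to N3, carries two hydroxyl groups, and O8 is the oxygen of one of them. In the product the two oxygens have changed places. N3-O7 breaks and C2-O8 breaks. C2-O7 forms and N3-O8 forms. The bond between C2 and N3 is drawn single on both sides. The four reacting atoms C2, N3, O7 and O8 make up a ring of four atoms at the transition state.

How high did the forecaster put the barrier? The forecaster reasoned that two single bonds would have to break and two form in one motion within a small ring of poor orbital overlap. It reasoned that neither oxygen could act as a full leaving group or a full nucleophile. The forecaster thought that the lone pairs on the second hydroxyl group, on the nitrogen and on the two migrating oxygens should soften the cost somewhat, but that the four-membered arrangement would set the height. It expected a height that it judged typical for an exchange of single bonds through a square transition state.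

Where did it place the transition state? The forecaster judged reactant and product to be of like type and therefore expected hardly any reaction energy. It concluded that the transition state should be central. Both breaking bonds were expected to be stretched, and the carbon-oxygen bond was expected to be somewhat longer than the nitrogen-oxygen bond.

What does the geometry of the saddle point look like? The calculation gives N3-O8 at 1.99 Å and C2-O7 at 1.97 Å and N3-O7 at 1.97 Å and C2-O8 at 2.02 Å at the transition state.

How far has each bond changed there? A word on terms is needed: by bond order is meant the Wiberg bond order in the IAO basis, by charge the IAO charge, at B3LYP-D3(BJ)/def2-SVP on the data set's geometries. For the two breaking bonds, N3-O7 has made 61% of its change in bond order at the transition state, and C2-O8 has made 75% of its change in bond order. For the two forming bonds, N3-O8 has made 39% of its change in bond order, and C2-O7 has made 29% of its change in bond order. Over the whole ring, the four forming and breaking bonds have made 51% of their change in bond order on average.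

How are the energies counted? For the energies, what follows is electronic energy at B3LYP-D3/TZVP in the gas phase wherever nothing else is named, with each barrier counted from the reactant as the data set optimised it on its own. The saddle point and the energies, at B3LYP-D3/TZVP, come from the RGD1 data set, which assigned the saddle point to this reaction with a trained classifier and reports no path followed from it at a DFT level; ours, on the data set's geometries, are the bond orders and charges, at B3LYP-D3(BJ)/def2-SVP.

How high is the barrier? The calculation gives a barrier in electronic energy at B3LYP-D3/TZVP in the gas phase (above the reactant as the data set optimised it on its own) that comes to 70.3 kcal/mol.

How do the two sides compare? The calculation gives a reaction energy of 0.2 kcal/mol in electronic energy at B3LYP-D3/TZVP in the gas phase (between the molecules of the two sides, each as the data set optimised it on its own). For the way back it gives a reverse barrier in electronic energy at B3LYP-D3/TZVP in the gas phase (above the product as the data set optimised it on its own) that comes to 70.0 kcal/mol.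

What became of the forecast, item by item? On the position of the transition state: the blind forecast that the transition state would be central holds: this is a central transition state. On the nitrogen-oxygen bond that breaks: the blind forecast of 1.90 Å for N3-O7 at the transition state was 0.07 Å too short, which counts as a hit. On the carbon-oxygen bond that breaks: the forecast of 1.95 Å for C2-O8 was 0.07 Å too short, which counts as a hit. On the barrier: the blind forecast of 52.0 kcal/mol for the barrier in electronic energy at B3LYP-D3/TZVP in the gas phase (above the reactant as the data set optimised it on its own) was 18.3 kcal/mol too low.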